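Let us begin with what stands on the board. The step is `C=C[C:2]#[N+:7][O-:9].FC(F)(F)Oc1ccc([C:3]#[N:1])cc1>>C=C[c:2]1[n:7][o:9][c:3](-c2ccc(OC(F)(F)F)cc2)[n:1]1`. On the left, C2 carries a vinyl group and is joined by a triple bond to N7; N7 bears a formal positive charge and is bonded to O9, which bears the formal negative charge and has no other neighbour. So C2, N7 and O9 form a chain of three atoms, with the vinyl group at the carbon end. In the partner, C3 carries a benzene ring with a trifluoromethoxy group in the para position, and C3 is joined by a triple bond to N1, which has no other neighbour.

The step drawn here, read from left to right, is a 1,3-dipolar cycloaddition of a nitrile oxide to a nitrile.

Two bonds form as drawn: C2-N1 and O9-C3. N1 meets C2 and O9 meets C3, so each end of the three-atom chain finds one end of the partner's triple bond. On the right we see a five-membered ring, in which the vinyl group stands on C2 and the substituted benzene ring on C3. Both formal charges are gone from the drawing.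

Before we put numbers on this, we fix our terms. For the energies, barriers are counted from the complex of the two partners; unless something else is named they are given in electronic energy, in the gas phase, at B3LYP-D3(BJ)/def2-SVP. For the bonds, charges are IAO charges and bond orders are Wiberg bond orders in the IAO basis.

The path has a single stage. How high is the barrier to the transition state? We get a 17.7 kcal/mol barrier in electronic energy above the complex of the two partners at B3LYP-D3(BJ)/def2-SVP in the gas phase. Beside it, the calculation has a 19.2 kcal/mol barrier in electronic energy above the complex of the two partners at ωB97M-V/def2-TZVP//B3LYP-D3(BJ)/def2-SVP in the gas phase.

Where does the transition state lie? The transition state lies at 29% of the stretch of the path in which the bonds change. And how far have the bond changes come at that place? Judged by how far the bond changes have come at the transition state, 22% on average (under 40% early, over 60% late), the transition state is early; the per cent of the stretch says where it lies on the way, which is another measure.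

Now we turn to the atoms that meet, N1 with C2 and C3 with O9. Do the two new bonds change together or one after the other? Along the path O9-C3 lags behind C2-N1. C2-N1 is half changed at 45% of the stretch of the path in which the bonds change, and O9-C3 is half changed at 66% of that stretch.

Let us keep our eyes on C2-N1 and O9-C3 along the path. 50% into the stretch of the path in which the bonds change, the electronic energy at B3LYP-D3(BJ)/def2-SVP in the gas phase stands at 9.4 kcal/mol above the complex of the two partners; C2-N1 is 1.73 Å long (bond order 0.70), O9-C3 is 2.10 Å long (0.40).

Then we come back to C2 and C3, the two carbons that take on the new partners. 100% into that stretch the energy stands at -37.8 kcal/mol; C2-N1 is 1.40 Å long (bond order 1.18), O9-C3 is 1.44 Å long (1.04).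

At 100% of that stretch the path is not yet at its end: the energy there lies 10.7 kcal/mol above the minimum at the product end of the path. For the whole step the calculation gives a reaction energy of -48.5 kcal/mol in electronic energy between the minima at the two ends of the path at B3LYP-D3(BJ)/def2-SVP in the gas phase.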